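`[CH3:1][OH:8].COC[C:4](c1ccc(F)cc1)=[O:5]`

The carbonyl carbon C4 carries a fluorophenyl ring and a methoxymethyl group, and it is double-bonded to O5. In the alcohol, C1 bears H1 and is joined to O8, which bears H8. The reaction as drawn is `[CH3:1][OH:8].COC[C:4](c1ccc(F)cc1)=[O:5]>>[CH2:1]=[O:8].COC[C@H:4](c1ccc(F)cc1)[OH:5]`.

The step drawn here, read from left to right, is an uncatalysed transfer of two hydrogens from an alcohol to a carbonyl group. H1-C1 and O8-H8 break, while H1-C4 and H8-O5 form. C1-O8 rises to a double bond and C4-O5 drops to a single bond.

From these structures the forecaster reasoned that H8 would pass easily between the two oxygens. It expected the hard part to be breaking the carbon-hydrogen bond on C1 and forming the new one on C4. The forecaster argued that methanol should be a poor hydride donor because the formaldehyde carbon has no stabilizing substituents, so the barrier should be high. The forecaster pictured H8 shifting onto O5 at small cost. Negative charge on O8 should then push H1 from C1 to C4. H8-O5 should therefore form before H1-C4. A transition state near the middle of the path would be expected, and the path should run in a single stage with no hidden intermediate.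

Following the path calls for energies, and unless something else is named, an energy here is an electronic energy at B3LYP-D3(BJ)/def2-SVP in the gas phase, and a barrier is counted from the complex of the two partners. The bond orders are of Wiberg's kind, in the IAO basis and the charges are IAO charges. The atoms to look at along the path are H1 and H8. In the calculation, at 23% of the stretch of the path in which the bonds change the electronic energy at B3LYP-D3(BJ)/def2-SVP in the gas phase is 18.9 kcal/mol above the complex of the two partners, with H1-C4 at 1.69 Å (bond order 0.11), H8-O5 at 1.46 Å (0.17), H1-C1 at 1.12 Å (0.83), O8-H8 at 0.99 Å (0.70).

Where does the transition state lie? The transition state lies at 45% of the stretch of the path in which the bonds change. The blind forecast that the transition state would be central holds: judged by how far the bond changes have come, the transition state is central. H1-C1 and H1-C4 are about equally far along at the transition state, and at the transition state, H8-O5 and O8-H8 are about equally far along.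

The calculation gives a 33.4 kcal/mol barrier in electronic energy above the complex of the two partners at B3LYP-D3(BJ)/def2-SVP in the gas phase, beside a 37.7 kcal/mol barrier in electronic energy above the complex of the two partners at ωB97M-V/def2-TZVP//B3LYP-D3(BJ)/def2-SVP in the gas phase. On the height of the climb, the blind forecast of 36.0 kcal/mol for the barrier in electronic energy above the complex of the two partners at B3LYP-D3(BJ)/def2-SVP in the gas phase lies 2.6 kcal/mol over the calculated value.

Do the bonds change together or one after the other? The blind forecast that H8-O5 would change before H1-C4 along the path does not hold: along the path H8-O5 and H1-C4 change together. H8-O5 reaches half of its change at 42% of the stretch of the path in which the bonds change, and H1-C4 reaches half of its change at 45% of that stretch. As for the shape of the path, the blind forecast that the path would run in one stage holds: along the path the bonds change in one stage.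

For C4 and O5, the atoms that receive H1 and H8, the path continues: at 96% of the stretch of the path in which the bonds change the electronic energy at B3LYP-D3(BJ)/def2-SVP in the gas phase is 20.9 kcal/mol above the complex of the two partners, with H1-C4 at 1.11 Å (bond order 0.84), H8-O5 at 0.98 Å (0.78), H1-C1 at 1.81 Å (0.08), O8-H8 at 1.74 Å (0.09). At 96% of that stretch the path is not yet at its end: the energy there lies 11.8 kcal/mol above the minimum at the product end of the path. The step carries a reaction energy in electronic energy between the minima at the two ends of the path at B3LYP-D3(BJ)/def2-SVP in the gas phase that comes to 9.1 kcal/mol.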